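On the left of `COB(OC)[C:10]1=[CH:3][C@H:6]2[O:11][C:2](=O)[C@:9]1(Cl)[CH:4]=[CH:5]2>>O=[C:2]=[O:11].COB(OC)[c:10]1[c:9](Cl)[cH:4][cH:5][cH:6][cH:3]1`, C9 carries a chlorine and its neighbour C10 carries a boron with two methoxy groups, while C6 carries one hydrogen. The step drawn here, read from left to right, is a retro-Diels-Alder loss of carbon dioxide from the bicyclic adduct of a 2-pyrone and an alkyne.

The reactant is a bicycle with C6 and C9 at the bridgeheads. Three two-atom bridges run between them: C3 and C10, joined by a double bond; C4 and C5, also joined by a double bond; and the ester link of O11 and C2, where C2 also holds a carbonyl oxygen. Any two of these bridges make a six-membered ring as drawn.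

The product side has two separate molecules. One is carbon dioxide, made of C2, O11 and the carbonyl oxygen of the reactant. The other is a benzene ring of six carbons, in the order C10, C9, C4, C5, C6 and C3, with the chlorine on C9 and the dimethoxyboryl group on C10.

Two bonds break, C9-C2 and C6-O11, one at each bridgehead. No new bond joins two atoms that were apart in the reactant. O11-C2 rises to a double bond in carbon dioxide. C9-C4, C9-C10, C5-C6 and C6-C3, all single in the reactant, gain double-bond character in the benzene ring. C4-C5 and C10-C3, both double in the reactant, are plain ring bonds of that benzene in the product.

Reaction energies are differences between the separate, relaxed molecules of the two sides; both levels are run on one set of geometries, from B3LYP-D3(BJ)/def2-SVP; the comparison is of electronic energies in the gas phase. From B3LYP-D3(BJ)/def2-SVP to B3LYP-D3(BJ)/def2-TZVP this step's reaction energy goes from -49.4 kcal/mol to -55.3 kcal/mol: a shift of -5.9 kcal/mol. Within the class, over 367 counted steps, shifts run from -6.1 kcal/mol to -4.8 kcal/mol in eight cases of ten, with a median of -5.2 kcal/mol; this step is among those counted and lies inside that span. Given a further step of the class, take 5.2 kcal/mol off its reaction energy at B3LYP-D3(BJ)/def2-SVP to estimate the one at B3LYP-D3(BJ)/def2-TZVP; the margin is 0.9 kcal/mol, that span's farthest reach from its median; that margin is on the change of level alone. Worked on this step, -49.4 kcal/mol less 5.2 kcal/mol makes -54.6 kcal/mol; at B3LYP-D3(BJ)/def2-TZVP the calculation gives -55.3 kcal/mol, 0.7 kcal/mol away, inside the margin. With the geometries unchanged, a better level, ωB97M-V/def2-TZVP, gives this step a reaction energy of -45.5 kcal/mol.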